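Two bonds have to be made in `Fc1cc(F)cc([C:8]#[N+:5][S-:2])c1.CS[CH:1]=[CH2:3]>>CS[C@@H:1]1[C:8](c2cc(F)cc(F)c2)=[N:5][S:2][CH2:3]1`: C8-C1 and S2-C3. None has to be broken outright. C1-C3 drops to a single bond, and C8-N5, drawn triple in the reactant, is drawn double in the product.

Where do the atoms of the new bonds sit in the one reactant? The nitrile sulfide `Fc1cc(F)cc([C:8]#[N+:5][S-:2])c1` is a chain of three labelled atoms. C8 bears a benzene ring with fluorine on both positions meta to it, and it is triply bonded to N5. N5 is joined to S2. As drawn, N5 carries a formal positive charge and S2 a formal negative one.

And in the other reactant? In `CS[CH:1]=[CH2:3]` the double bond joins C1 and C3. C1 bears the methylthio group, and C3 is the methylene end.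

Which end meets which? The product `CS[C@@H:1]1[C:8](c2cc(F)cc(F)c2)=[N:5][S:2][CH2:3]1` answers this from its connections. C8 is bonded to C1, the carbon with the methylthio group, and S2 is bonded to C3, the methylene end. N5 stays joined to S2, and C8 keeps its fluorinated benzene ring.

What does the product look like as a whole? The atoms C1, C8, N5, S2 and C3 stand around a new ring in that order. That ring holds three carbons, one nitrogen and one sulfur, five atoms in all. The product is drawn with no formal charges, and the ring carbon with the methylthio group is drawn as a stereocentre.

Both new bonds, C8-C1 and S2-C3, belong to this one step, with one saddle point between the complex of the reactants and the ring. How high is that saddle point?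

No structure was relaxed in a solvent: each number there rests on single points at the gas-phase geometries and is set against the gas phase; energies are electronic, at B3LYP-D3(BJ)/def2-SVP, the barrier counted from the complex of the two partners; 0.5 kcal/mol or less counts as about the same. The calculation finds a barrier of 14.9 kcal/mol in the gas phase for this step.

With the conductor-like model, acetonitrile raises the barrier by 1.3 kcal/mol; toluene raises it by 0.7 kcal/mol. With SMD, acetonitrile raises the barrier by 1.4 kcal/mol; toluene raises it by 1.0 kcal/mol. Which of the two continuum models is used, the conductor-like one or SMD, moves the barrier by no more than 0.5 kcal/mol for either solvent.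

Charges are IAO charges. The labelled atoms are the vinyl carbons C1 and C3 and the chain atoms C8, N5 and S2, at which C8-C1 and S2-C3 form, C1-C3 drops to a single bond and C8-N5 is drawn double in the product. The labelled atoms bear about as much charge, whatever its sign, at the transition state as at the reactant end of the path. Take 100 steps computed alike whose labelled atoms bear about as much charge, signs aside, at the transition state: acetonitrile in the conductor-like model lowers the barrier in 46 of them, leaves it about the same in 36 and raises it in 18; this step is among the 18 with the higher barrier; in SMD acetonitrile raises this step's barrier.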